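Start with the bonds, as you do for any step. In `N#[C:7][CH2:9][C:5](=O)[NH:2]N` two bonds break, C9-C7 and N2-C5, and one new bond forms, N2-C7. You can read the consequence straight off the drawing. The cyano carbon C7 leaves the methylene carbon C9 and ends up on the hydrazide nitrogen N2. What is left of the chain, C9 and the carbonyl carbon C5, departs as `[CH2:9]=[C:5]=O`, where C9-C5 rises to a double bond. The other fragment is `N#CNN`.

Which atoms take part at the saddle point? N2, C5, C9 and C7, and there the reacting atoms form a ring of four atoms.

Now you need energies, and every energy belongs to some level. A word on the convention: energies are given in electronic energy at B3LYP-D3(BJ)/def2-SVP in the gas phase, unless something else is named, and a barrier is counted from the minimum at the reactant end of the path. The saddle point and the minima on both sides of it were optimised at that level, and every other level named below is a single point on those structures.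

How high is the climb at the geometry's own level? The calculation finds an 86.6 kcal/mol barrier in electronic energy above the minimum at the reactant end of the path at B3LYP-D3(BJ)/def2-SVP in the gas phase. And where does the path end? The product side comes with a reaction energy of 42.2 kcal/mol in electronic energy between the minima at the two ends of the path at B3LYP-D3(BJ)/def2-SVP in the gas phase.

What do you get with the next level in line? For the climb you obtain an 87.7 kcal/mol barrier in electronic energy above the minimum at the reactant end of the path at B3LYP/def2-SVP//B3LYP-D3(BJ)/def2-SVP in the gas phase. As for the shift, going from B3LYP-D3(BJ)/def2-SVP to B3LYP/def2-SVP//B3LYP-D3(BJ)/def2-SVP, in electronic energy in the gas phase, raises the barrier, counted from the minimum at the reactant end of the path, by 1.1 kcal/mol. The two ends of the path are then separated by a reaction energy of 41.1 kcal/mol in electronic energy between the minima at the two ends of the path at B3LYP/def2-SVP//B3LYP-D3(BJ)/def2-SVP in the gas phase.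

One level remains. What does it make of the same step? Here the computed result is an 89.0 kcal/mol barrier in electronic energy above the minimum at the reactant end of the path at ωB97M-V/def2-TZVP//B3LYP-D3(BJ)/def2-SVP in the gas phase. For the products you find a reaction energy of 43.0 kcal/mol in electronic energy between the minima at the two ends of the path at ωB97M-V/def2-TZVP//B3LYP-D3(BJ)/def2-SVP in the gas phase. Set against the geometry's own level, going from B3LYP-D3(BJ)/def2-SVP to ωB97M-V/def2-TZVP//B3LYP-D3(BJ)/def2-SVP, in electronic energy in the gas phase, raises the barrier, counted from the minimum at the reactant end of the path, by 2.5 kcal/mol.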